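How high is the barrier in this step? Turn first to the drawing, and read it with care.

`CC(C)(C)c1cc([C:4](CCCC2CC2)=[O:1])cc2c1OCC2.[RuH2:5]<-1<-2(<-[P](C(C)C)(CC[NH:3]2CC[P]1(C(C)C)C(C)C)C(C)C)<-[C-]#[O+]>>CC(C)(C)c1cc([C@H:4](CCCC2CC2)[O-:1])cc2c1OCC2.[RuH+:5]<-1<-2(<-[NH:3](CC[P]1(C(C)C)C(C)C)CC[P]2(C(C)C)C(C)C)<-[C-]#[O+]`

The step is the shift of a hydride from a pincer complex of ruthenium to a carbonyl group, as far as the ion pair. Which bonds are at stake? As drawn, C4-H5 forms while Ru5-H5 breaks. The neural network potential OrbMol v2 provided both geometries and energies. What sits on the metal? At the start Ru5 holds carbon monoxide and an amine pincer with two diisopropylphosphino arms. You also find a second hydride on Ru5, next to H5, and you find H3 on N3 of the pincer. And the partner? It is a ketone: C4 carries O1, an aryl ring and a chain that ends in a cyclopropyl group. That aryl ring also bears a tert-butyl group and a fused ring holding an oxygen. The two molecules make up one complex at the start.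

The forecaster was given the structures, the type of step, the method and a remark on the start, and no number. The forecaster reasoned that the two hydrides on Ru5 weakened each other's bonds, leaving H5 strongly hydridic, and it judged that the electron-rich phosphine arms outweighed the pull of carbon monoxide. It expected H3 on N3 to hold O1 by a hydrogen bond and to polarise the carbonyl group, with a bound complex at the start and a transfer outside the coordination sphere, all pointing to a low barrier. It judged the ketone only moderately electrophilic, given the donating ring oxygen and the conjugation lost as C4 pyramidalised, and it set the barrier slightly above that of a simple aldehyde while dismissing the distant tert-butyl group. It reasoned that separating charge in the gas phase was costly, but that the hydrogen bond from H3 and the attraction to the cationic metal fragment kept the alkoxide tightly held. It also expected the new carbon-hydrogen bond to offset the lost pi bond, leaving the ion pair level or slightly uphill. The forecaster therefore placed the saddle point at the centre or slightly late, with the bond from Ru5 to H5 stretched modestly and the forming bond from C4 to H5 still long.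

Now you can turn to the calculation. OrbMol v2 approximates ωB97M-V/def2-TZVPD, and a small network taught at that level on like steps corrected its electronic energies. Electronic energies contain no zero-point energy, while a hydrogen moves in this step. Gas-phase electronic energy is meant, counted from the first minimum. The step has an activation barrier of 11.8 kcal/mol and a barrier of 3.2 kcal/mol for the way back. The barrier is counted from a single arrangement and conformer of the partners, and a lower one may exist. For the barrier the guess stood at 9.0 kcal/mol, 2.8 kcal/mol too low. And the overall climb? The step ends 8.6 kcal/mol above its start. On the end minus the start the forecaster named 2.0 kcal/mol, which is 6.6 kcal/mol too low. Where does the step stop? The step ends at an ion pair, in which O1 is held by H3 on N3. Though it is not drawn, at the end H5 is still held by Ru5 as well.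

What of the moving hydrogen? C4-H5 is 1.59 Å at the saddle; for C4-H5 in the transition structure the forecast was 1.55 Å, 0.04 Å too short. Ru5-H5 measures 1.80 Å at the transition state; the guess of 1.88 Å for Ru5-H5 at the transition state proved 0.08 Å too long. The angle Ru5-H5-C4 is 143° at the saddle point. And the hold on the oxygen? O1···H3 is 1.90 Å at the saddle, and at the transition state N3-H3 is 1.03 Å. The angle N3-H3-O1 measures 148° at the saddle point. O1-C4 reads 1.26 Å at the transition state, and Ru5-N3 reads 2.18 Å in the transition structure. No bond lengths are given for the start and the end, as too few were checked. Just this step of the cycle was calculated.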